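A: Begin with what the forecaster could see. It had the drawn reactant `[CH2:7]=[CH:2][C@H:4](CC(C)C)[O:5][C:1]#[N:6]` and the drawn product `CC(C)C/C=C\CN=C=O`, the list of bonds that change, the method and the medium. It saw no energy, no length and no bond order.

B: And what do the drawings alone say?

A: In the reactant O5 is bonded to C4, and C4 carries the isobutyl group and the vinyl group made of C2 and C7. The cyano carbon C1 sits between O5 and N6. In the product the nitrogen is joined to the methylene end. N6-C7 forms and O5-C4 breaks. C4-C2 and O5-C1 rise to double bonds, C2-C7 drops to a single bond, and C1-N6 drops from a triple to a double bond.

B: How did the reasoning go from there?

A: The forecaster pictured a single shift through a cyclic array, with no intermediate. The forecaster judged the product to be much more stable than the reactant. A strongly downhill shift of this kind should pass its saddle point early, it reasoned, with the breaking bond only somewhat stretched and the forming bond still long.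

B: Did the substituent enter into it?

A: Yes. The forecaster thought that a secondary allylic C4 would tolerate some positive character as the oxygen leaves. That should take a little off the barrier, it argued, and should let the breaking bond stretch somewhat more. The forecaster expected nitrogen to reach the unsubstituted C7 without penalty.

B: Then to the optimised saddle point. What shape does it have?

A: The reacting atoms form a ring of six atoms, and the structure has a single imaginary frequency of 265i cm-1. The forming contact comes out as N6-C7 measuring 2.46 Å at the transition state. On that distance, the forecast of 2.30 Å for N6-C7 was 0.16 Å too short.

B: And the bond that is given up?

A: It starts as O5-C4 measuring 1.50 Å at the reactant end of the path. The saddle point has O5-C4 measuring 2.05 Å at the transition state. The forecast of 1.95 Å for O5-C4 was 0.10 Å too short, which counts as a hit.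

B: Lengths are one gauge. How far have the bonds changed electronically?

A: A convention comes with that: the bond orders are of Wiberg's kind, in the IAO basis and the charges are IAO charges, at B3LYP-D3(BJ)/def2-SVP. By this gauge N6-C7 has covered 17% of the way to its product bond order at the transition state, while O5-C4 has covered 60% of the way to its product bond order. As a mean, the two forming and breaking bonds have made 39% of their change in bond order on average.

B: What does the sequence along the path look like?

A: Along the path the bonds change in one stage, and along the path N6-C7 lags behind O5-C4.

B: Where does the saddle point then stand between the two ends?

A: As to its position, the blind forecast that the transition state would be early holds: this is an early transition state.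

B: That leaves the energies. On what footing are they given?

A: For everything that comes now, the level is PBE0-D3(BJ)/def2-TZVP//B3LYP-D3(BJ)/def2-SVP in the gas phase and the energies are given in electronic energy, unless something else is named; a barrier is counted from the reactant at its lowest located minimum. The two sides are separated by a -28.9 kcal/mol reaction energy in electronic energy between the separate, relaxed molecules of the two sides at PBE0-D3(BJ)/def2-TZVP//B3LYP-D3(BJ)/def2-SVP in the gas phase.

B: How high is the climb?

A: The computed path has a barrier in electronic energy above the reactant at its lowest located minimum at PBE0-D3(BJ)/def2-TZVP//B3LYP-D3(BJ)/def2-SVP in the gas phase that comes to 16.5 kcal/mol. Against that value, the blind forecast of 23.0 kcal/mol for the barrier in electronic energy above the reactant at its lowest located minimum at PBE0-D3(BJ)/def2-TZVP//B3LYP-D3(BJ)/def2-SVP in the gas phase was 6.5 kcal/mol too high.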